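`C[C:7]1(C)[CH:6]=[CH:3][CH:9]=[CH:2][S:1]1>>C[C:7](C)=[CH:6]/[CH:3]=[CH:9]\[CH:2]=[S:1]`

`C[C:7]1(C)[S:1][CH:2]=[CH:9][CH:3]=[C:6]1c1ccccn1>>C[C:7](C)=[C:6](c1ccccn1)/[CH:3]=[CH:9]\[CH:2]=[S:1]`

The two reactions drawn here belong to one class: read from left to right, each is a six-electron ring opening of a 2H-thiopyran, in which the bond from sulfur to the saturated ring carbon breaks, to an open-chain thiocarbonyl compound with a cis middle double bond.

One change separates the two: the hydrogen member has a hydrogen on C6, and the 2-pyridyl member has a 2-pyridyl group there, a pyridine ring joined to C6 through the carbon next to its nitrogen. Each reactant is a six-membered ring of one sulfur and five carbons, with two ring double bonds and two methyl groups on the saturated carbon. Going round the ring in both members: S1, C2, C9, C3, C6, C7, and back to S1. The methyl groups sit on C7, and the ring double bonds are C9-C2 and C6-C3.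

Bond changes, same for both members: S1-C7 breaks, and no bond forms. C6-C3 and C9-C2 each drop to a single bond. C7-C6, C3-C9 and S1-C2 each rise to a double bond.

Position of the changed group: C6 is directly bonded to C7, one end of the breaking bond. Each product is an open chain with the two methyl groups on C7 at one end and the thiocarbonyl group at the other, S1 now being terminal. The group on C6 stays in place in each product, hydrogen in the hydrogen member and 2-pyridyl in the 2-pyridyl member.

Two barriers that lie 1.0 kcal/mol or less apart count as too close to call; the level B3LYP-D3(BJ)/def2-SVP and the gas phase apply to every barrier here; each structure is optimised at B3LYP-D3(BJ)/def2-SVP, and the harmonic frequencies are computed on it at the same level; for either member a barrier is the height above the reactant at its lowest located minimum; 298.15 K and 1 atm, ideal gas, are the conditions of the free energies.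

In electronic energy the calculation gives 22.6 kcal/mol for the hydrogen member and 24.0 kcal/mol for the 2-pyridyl member; between the two lies a gap of 1.4 kcal/mol, the hydrogen member being the lower.

The hydrogen member's barrier stands at 21.0 kcal/mol and the 2-pyridyl member's at 22.3 kcal/mol in free energy; the gap is 1.3 kcal/mol, and the lower barrier is the hydrogen member's.

The change from electronic energy to free energy moves the hydrogen member's barrier by -1.6 kcal/mol and the 2-pyridyl member's by -1.7 kcal/mol; with its sign, as the 2-pyridyl member's barrier less the hydrogen member's, the gap reads +1.4 kcal/mol and then +1.3 kcal/mol: a move of 0.1 kcal/mol.

With 263 pairs of 242 reactions of this class counted, the median size of a barrier's move is 1.6 kcal/mol, that of a gap's move 0.2 kcal/mol; 0.7 kcal/mol or less is the move of eight gaps in ten; of the 160 pairs whose gap is called in electronic energy, the order in free energy is the same in 150, the reverse in none and too close to call in 10; the count takes in this pair too.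

As for a further pair of this class, the gap in free energy is estimated as the gap in electronic energy, plus or minus 0.7 kcal/mol in eight cases of ten; a barrier by itself moves by 1.6 kcal/mol in the median, at least twice as far as a gap (0.2 kcal/mol); how true the harmonic treatment is lies outside these numbers.

For this pair the gap's move is 0.1 kcal/mol: within the 0.7 kcal/mol that covers eight cases of ten; the order of the two holds, with the hydrogen member the lower in electronic energy as in free energy.

How often such an estimate holds was counted on some computed cases of the class; for further cases it may hold less often.

On the same geometries the more reliable ωB97M-V/def2-TZVP gives electronic barriers of 30.9 kcal/mol for the hydrogen member and 31.4 kcal/mol for the 2-pyridyl member.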